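We start at the board with the groups on the reacting atoms in `C/[CH:3]=[CH:6]/[CH:7]=[CH2:9].COC[C:4](C)=[S:5]>>COC[C@:4]1(C)[CH2:9][CH:7]=[CH:6][C@@H:3](C)[S:5]1`. On the chain of four carbons, C3 carries a methyl group and C9 is a bare methylene end, with C6 and C7 as the two inner carbons between them. On the sulfur partner, C4 carries a methyl group and a methoxymethyl group, and S5 is joined to C4 by a double bond.

Two bonds form, C9-C4 and C3-S5, so a ring of six closes in the drawn product: S5, C4, C9, C7, C6 and C3. C7-C6 rises to a double bond, while C9-C7, C6-C3 and C4-S5 each drop to a single bond. The step drawn here, read from left to right, is a hetero-Diels-Alder reaction of a diene with a thiocarbonyl compound.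

In the calculation the saddle point is exo, with the methoxymethyl group as the reference group, and the reacting atoms form a ring of six atoms there. That saddle point and the minima on both sides are optimised at B3LYP-D3(BJ)/def2-SVP, and every other level is a single point on those same geometries. How high is the barrier, and how far does the number differ from level to level? What does the reaction energy read at each of them?

For the energies, the level is B3LYP-D3(BJ)/def2-SVP in the gas phase, the energies are given in electronic energy and a barrier is counted from the separated molecules, unless something else is named. Our reference number on the board is a 5.5 kcal/mol barrier in electronic energy above the separated molecules at B3LYP-D3(BJ)/def2-SVP in the gas phase. Swapping the basis set on those geometries, the calculation arrives at a 5.7 kcal/mol barrier in electronic energy above the separated molecules at B3LYP-D3(BJ)/6-31G(d)//B3LYP-D3(BJ)/def2-SVP in the gas phase. Next on the board we write a 7.4 kcal/mol barrier in electronic energy above the separated molecules at PBE0-D3(BJ)/def2-TZVP//B3LYP-D3(BJ)/def2-SVP in the gas phase. Beneath it goes an 11.4 kcal/mol barrier in electronic energy above the separated molecules at M06-2X/def2-TZVP//B3LYP-D3(BJ)/def2-SVP in the gas phase. The calculation then offers an 11.3 kcal/mol barrier in electronic energy above the separated molecules at ωB97X-D/def2-SVP//B3LYP-D3(BJ)/def2-SVP in the gas phase. The last line on the board carries a 13.0 kcal/mol barrier in electronic energy above the separated molecules at ωB97X-D/6-311+G(d,p)//B3LYP-D3(BJ)/def2-SVP in the gas phase.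

Now the two ends of the step, taken in the same order. Our reference line holds a reaction energy of -38.1 kcal/mol in electronic energy between the separate, relaxed molecules of the two sides at B3LYP-D3(BJ)/def2-SVP in the gas phase. With the swapped basis set we write a reaction energy of -37.2 kcal/mol in electronic energy between the separate, relaxed molecules of the two sides at B3LYP-D3(BJ)/6-31G(d)//B3LYP-D3(BJ)/def2-SVP in the gas phase. The next two lines hold a reaction energy of -42.9 kcal/mol in electronic energy between the separate, relaxed molecules of the two sides at PBE0-D3(BJ)/def2-TZVP//B3LYP-D3(BJ)/def2-SVP in the gas phase and a reaction energy of -39.1 kcal/mol in electronic energy between the separate, relaxed molecules of the two sides at M06-2X/def2-TZVP//B3LYP-D3(BJ)/def2-SVP in the gas phase. The board closes this column with a reaction energy of -43.2 kcal/mol in electronic energy between the separate, relaxed molecules of the two sides at ωB97X-D/def2-SVP//B3LYP-D3(BJ)/def2-SVP in the gas phase and a reaction energy of -39.2 kcal/mol in electronic energy between the separate, relaxed molecules of the two sides at ωB97X-D/6-311+G(d,p)//B3LYP-D3(BJ)/def2-SVP in the gas phase.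

We go back to the barriers and set each one against the geometry's own level, line by line. We begin with the swapped basis set: from B3LYP-D3(BJ)/def2-SVP to B3LYP-D3(BJ)/6-31G(d)//B3LYP-D3(BJ)/def2-SVP the barrier, counted from the separated molecules, moves by 0.2 kcal/mol: the two values count as about the same; both barriers are in electronic energy in the gas phase. On the next line, from B3LYP-D3(BJ)/def2-SVP to PBE0-D3(BJ)/def2-TZVP//B3LYP-D3(BJ)/def2-SVP the barrier, counted from the separated molecules, rises by 1.9 kcal/mol; both barriers are in electronic energy in the gas phase. Going on down the board, from B3LYP-D3(BJ)/def2-SVP to M06-2X/def2-TZVP//B3LYP-D3(BJ)/def2-SVP the barrier, counted from the separated molecules, rises by 5.9 kcal/mol; both barriers are in electronic energy in the gas phase. The fifth line gives us this: from B3LYP-D3(BJ)/def2-SVP to ωB97X-D/def2-SVP//B3LYP-D3(BJ)/def2-SVP the barrier, counted from the separated molecules, rises by 5.8 kcal/mol; both barriers are in electronic energy in the gas phase. We finish on the last line, where from B3LYP-D3(BJ)/def2-SVP to ωB97X-D/6-311+G(d,p)//B3LYP-D3(BJ)/def2-SVP the barrier, counted from the separated molecules, rises by 7.5 kcal/mol; both barriers are in electronic energy in the gas phase.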